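What sits on the reacting atoms? The drawing, `CC(=O)/[CH:6]=[CH:1]/[CH:2]=[CH2:3].C/[N:5]=[CH:4]/C1CC1>>CC(=O)[C@@H:6]1[CH:1]=[CH:2][CH2:3][C@@H:4](C2CC2)[N:5]1C`, puts an acetyl group on C6, at one end of the diene, and leaves C3, at the other end, a methylene end. On the imine, C4 carries a cyclopropyl group and N5 a methyl group. The step drawn here, read from left to right, is a hetero-Diels-Alder reaction of a diene with a heterodienophile. What has to change? C3-C4 forms and C6-N5 forms. C4-N5 drops to a single bond. C1-C6 drops to a single bond. C3-C2 drops to a single bond, and C2-C1 rises to a double bond. The product ring, as drawn, holds six atoms: C6, C1, C2, C3, C4 and N5.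

The saddle point in question is the exo one. How high does it stand? And can one number answer that, or does the answer depend on what kind of energy is quoted? Every number below belongs to this one saddle point, and each has to be read with its label attached.

A sceptic first asks for the terms: here the level is ωB97M-V/def2-TZVP//B3LYP-D3(BJ)/def2-SVP in the gas phase, energies are told in electronic energy and a barrier is measured from the separated molecules, save where something else is named. The calculation finds a barrier of 24.2 kcal/mol at ωB97M-V/def2-TZVP//B3LYP-D3(BJ)/def2-SVP in the gas phase, in electronic energy, above the separated molecules. That figure leaves out vibration altogether. What becomes of it once the vibrations keep their zero-point share? The climb comes out as a barrier of 26.3 kcal/mol at ωB97M-V/def2-TZVP//B3LYP-D3(BJ)/def2-SVP in the gas phase, in electronic energy with zero-point energy, above the separated molecules.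

The enthalpy of activation is the difference in enthalpy between the saddle point and the separated molecules, with zero-point and thermal energy included. For the present step, this quantity is a barrier of 25.3 kcal/mol at ωB97M-V/def2-TZVP//B3LYP-D3(BJ)/def2-SVP in the gas phase, in enthalpy, above the separated molecules.

And what does free energy make of the same climb? The harmonic treatment yields a barrier of 40.4 kcal/mol at ωB97M-V/def2-TZVP//B3LYP-D3(BJ)/def2-SVP in the gas phase, in free energy (harmonic, 1 atm), above the separated molecules. Does the handling of the low modes have to be stated too? Treated after Grimme, they give a barrier of 40.9 kcal/mol at ωB97M-V/def2-TZVP//B3LYP-D3(BJ)/def2-SVP in the gas phase, in free energy (low modes after Grimme, 1 atm), above the separated molecules.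

The standard state is a further choice that has to be named. With the harmonic treatment, the molar standard state yields a barrier of 38.5 kcal/mol at ωB97M-V/def2-TZVP//B3LYP-D3(BJ)/def2-SVP in the gas phase, in free energy (harmonic, 1 M), above the separated molecules. With the Grimme treatment, it yields a barrier of 39.0 kcal/mol at ωB97M-V/def2-TZVP//B3LYP-D3(BJ)/def2-SVP in the gas phase, in free energy (low modes after Grimme, 1 M), above the separated molecules.

Where does the step lead?

The step has a reaction energy of -20.5 kcal/mol at B3LYP-D3(BJ)/def2-SVP in the gas phase, in electronic energy, between the minima at the two ends of the path.

The step shows a reaction energy of -24.8 kcal/mol at ωB97M-V/def2-TZVP//B3LYP-D3(BJ)/def2-SVP in the gas phase, in electronic energy, between the minima at the two ends of the path.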